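The question: for the step `CC[C@H:7](C(C)C)[C:6](=O)[CH:8]=[N+:5]=[N-:9]>>CC[C@H:7](C(C)C)[CH:8]=[C:6]=O.[N:5]#[N:9]`, how high is the barrier and what does the transition state look like? The forecaster thought of one single event, in which dinitrogen would leave C8 while C7 would move from C6 to C8. As drawn, from left to right, this step is a Wolff rearrangement.

The drawing fixes the atoms. C7 carries an ethyl group, an isopropyl group and one hydrogen, and it is bonded to the carbonyl carbon C6. C6 is bonded to C8, which carries one hydrogen and the diazo group, with N5 on C8 and N9 at the end of the chain. On the right, C7 stands on C8, C6 is bonded to C8 and the oxygen alone, and N5 and N9 have left as dinitrogen. Three bonds are to be watched: C7-C8 forms, C7-C6 breaks and C8-N5 breaks. C6-C8 rises to a double bond, and N5-N9 rises to a triple bond.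

The forecaster reasoned that the carbene at C8 would never be fully developed in a single transition state. The forecaster argued that the stability of dinitrogen and of the new cumulated carbonyl should pull the transition state toward the reactant side of the migration, and that the leaving group should still be well detached. It reasoned that the departure of dinitrogen should run somewhat ahead of the carbon migration. The forecaster pictured C7 bridging C6 and C8, with a long carbon-nitrogen bond, C7-C6 stretched moderately beyond a normal single bond and C7-C8 still fairly long. The forecaster judged this geometry central, since the leaving group would be largely gone while the migration would be unfinished. The forecaster reasoned that the branched group on C7 should migrate readily because its alkyl substituents would stabilise developing positive character there. The forecaster inferred its figure for the barrier from this ready migration in an uncatalysed thermal step.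

Now to the calculation, beginning with the energies. As for these, the level is ωB97M-V/def2-TZVP//B3LYP-D3(BJ)/def2-SVP in the gas phase and the energies are given in free energy (low modes after Grimme, 1 M), unless something else is named; a barrier is counted from the minimum at the reactant end of the path. For the climb to the saddle point, the calculation gives a barrier of 30.0 kcal/mol in free energy (low modes after Grimme, 1 M) above the minimum at the reactant end of the path at ωB97M-V/def2-TZVP//B3LYP-D3(BJ)/def2-SVP in the gas phase. The blind forecast of 27.0 kcal/mol for the barrier in free energy (low modes after Grimme, 1 M) above the minimum at the reactant end of the path at ωB97M-V/def2-TZVP//B3LYP-D3(BJ)/def2-SVP in the gas phase came out 3.0 kcal/mol too low. Over the whole step comes a -37.1 kcal/mol reaction energy in free energy (low modes after Grimme, 1 M) between the minima at the two ends of the path at ωB97M-V/def2-TZVP//B3LYP-D3(BJ)/def2-SVP in the gas phase.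

The geometry is next. The breaking carbon-carbon bond has C7-C6 at 1.53 Å at the reactant end of the path and C7-C6 at 1.61 Å at the transition state. The forecast of 1.85 Å for C7-C6 came out 0.24 Å too long. For the forming bond, the computed path has C7-C8 at 1.53 Å at the product end of the path and C7-C8 at 2.25 Å at the transition state. The forecast of 2.05 Å for C7-C8 came out 0.20 Å too short. C7-C6 at the transition state, 1.61 Å, is shorter than C7-C8, 2.25 Å. The carbon-nitrogen bond has C8-N5 at 1.31 Å at the reactant end of the path and C8-N5 at 2.09 Å at the transition state.

The motion across the saddle point is the next matter, and the optimised structure carries a single imaginary frequency of 307i cm-1. C8-N5 makes up 80% of the stretching of the three forming and breaking bonds in the imaginary mode, while C7-C8 makes up 18% of the stretching of the three forming and breaking bonds in the imaginary mode. C7-C6 makes up 2% of the stretching of the three forming and breaking bonds in the imaginary mode.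

For how far each bond has come, charges are IAO charges and bond orders are Wiberg bond orders in the IAO basis, at B3LYP-D3(BJ)/def2-SVP. The bond order of C8-N5 at the transition state, 0.26, is smaller than that of C7-C6, 0.77. Elsewhere in the structure stand a C6-C8 bond order of 1.40 at the transition state and an N5-N9 bond order of 2.89. C8-N5 has made 80% of its change in bond order. C7-C8 has made 17% of its change in bond order, and C7-C6 has made 19% of its change in bond order. The three forming and breaking bonds have made 39% of their change in bond order on average. The three bonds show a synchronicity of 0.46 at the transition state. Along the path the bonds change in one stage. Along the path C7-C8 lags behind C8-N5, and along the path C7-C6 lags behind C8-N5. As to the position of the transition state on the path, the blind forecast that the transition state would be central does not hold: the transition state is early.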